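In `N#C[C:1]1=[C:6](C#N)[C@@H:7]2[CH2:2][CH2:3][C@H:9]1[CH:11]=[C:10]2OC(F)(F)F>>N#C[c:1]1[c:6](C#N)[cH:7][c:10](OC(F)(F)F)[cH:11][cH:9]1.[CH2:2]=[CH2:3]`, a cyano group sits on C1 and another on C6, the two carbons of one double bond, and a trifluoromethoxy group sits on C10, one carbon of the second double bond, whose other carbon C11 bears a hydrogen. The reacting atoms C7 and C9 each bear one hydrogen. C7 has C6 and C10 as neighbours, so both of these carry a substituent; C9 has C1 and C11 as neighbours, so a carbon with a cyano group stands on one side and a carbon with a hydrogen on the other. The remaining neighbours are the methylene carbons: C7 is bonded to C2, C9 to C3, and C2 to C3, a two-carbon link between C7 and C9 that carries hydrogens alone. C7 and C9 are also linked through C6 and C1 and through C10 and C11. The reaction cuts the two-carbon link out of the molecule: C7-C2 breaks and C9-C3 breaks, and C3-C2 rises to a double bond, which releases ethene. C7-C6, C7-C10, C1-C9 and C9-C11 gain double-bond character, and the six carbons C1, C6, C7, C10, C11 and C9 now make up a benzene ring. C7 and C9 now each bear one hydrogen and no methylene carbon.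

34 reactions that we have computed ourselves make up a card (the numbers of one class's reactions, counted together) of this reaction's class: each is, as drawn, a retro-Diels-Alder loss of an alkene from a bicyclooctadiene to an arene; these reactions all start from a bicyclooctadiene with cyano groups on both carbons of one double bond and a group on the other double bond. At ωB97M-V/def2-TZVP//B3LYP-D3(BJ)/def2-SVP in the gas phase, all energies are electronic; a barrier counts from the minimum at the reactant end of the path. The barriers on the card centre on a median of 36.8 kcal/mol and, for eight of ten, stay between 36.2 kcal/mol and 37.2 kcal/mol. Estimating each member by the median of all the others gives a mean absolute error of 0.4 kcal/mol, and 100% of the members come out within two kcal/mol. For this reaction, left out of the count, the card says 36.8 kcal/mol. Computed for this reaction itself, the barrier is 37.2 kcal/mol. Among the card's barriers this one lies at the upper edge of the span that holds eight of ten, within 0.1 kcal/mol of that end. At 0.4 kcal/mol too low, the estimate's miss is about as large as the card's mean error of 0.4 kcal/mol. Of the two breaking bonds the card counts, in each reaction, the shorter and the longer; at the saddle point, eight of ten of the card's reactions show the shorter breaking bond (C7-C2 here) at 2.08 Å to 2.11 Å; estimate 2.10 Å, calculation 2.11 Å; eight of ten of the card's reactions show the longer breaking bond (C9-C3 here) at 2.12 Å to 2.16 Å; estimate 2.13 Å, calculation 2.12 Å.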